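Seeing the open triene `C1CCC([C:6](/[CH:2]=[CH:8]\[CH:1]=[CH2:7])=[CH2:4])C1` next to the ring `C1CCC([C:6]2=[CH:2][CH:8]=[CH:1][CH2:7][CH2:4]2)C1`, the forecaster thought at once of a thermal ring closure that moves six electrons round a loop. The drawn structures set the task out plainly. The chain runs from the methylene C4 through C6, C2, C8 and C1 to the other methylene C7, and the cyclopentyl group hangs on C6. The middle double bond is drawn cis, so both outer arms lie on the same side of it. In the product C7-C4 is a new bond, and the ring it closes has six members. The forecaster reasoned that the two methylene ends would have to turn in opposite senses to let lobes of like phase meet. It reasoned that all the bonds would shift in one go round the loop.

For the height of the climb, the forecaster argued from the place of the cyclopentyl group. It reasoned that a group on an inner carbon could do almost nothing to the overlap of the two ends. The barrier was therefore expected to be close to that of the bare triene, trimmed by a small amount. The forecaster assumed that the lowest open form would be a stretched-out one, so that the cost of coiling up should be counted into the barrier as well.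

For the geometry, the forecaster pictured a long contact between the two ends at the top of the climb. That contact was expected to be beyond a normal single bond, yet close enough that the ends should overlap properly. The forecaster judged that the double bonds would be partway shifted and the ends partway bent out of their flat shape. It concluded that the top of the climb should lie in the middle of the path.

Now to the computed picture, starting with the course of the reaction: the path has a single stage. The geometry comes next, and the bond to look at is the one between the two methylene ends. The optimised saddle point has C7-C4 measuring 2.28 Å at the transition state, against C7-C4 measuring 1.53 Å at the product end of the path. On that distance, the blind forecast of 2.20 Å for C7-C4 at the transition state was 0.08 Å too short, which counts as a hit.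

The energies need a convention, and it is this: what follows is electronic energy at ωB97M-V/def2-TZVP on geometries from B3LYP-D3(BJ)/def2-SVP in the gas phase wherever nothing else is named, with each barrier counted from the reactant at its lowest located minimum. A synthetic chemist will want to know how much the answer depends on the method chosen, and two other functionals can be set beside the main one. One of them returns a 25.4 kcal/mol barrier in electronic energy above the reactant at its lowest located minimum at B3LYP-D3(BJ)/def2-SVP in the gas phase. Another returns a 29.0 kcal/mol barrier in electronic energy above the reactant at its lowest located minimum at M06-2X/def2-TZVP//B3LYP-D3(BJ)/def2-SVP in the gas phase. The surroundings were varied too, with a polar medium as the test case: going from the gas phase to the SMD (solvation model based on density) continuum model of acetonitrile at B3LYP-D3(BJ)/def2-SVP, in electronic energy, moves the barrier, counted from the reactant at its lowest located minimum, by 0.8 kcal/mol, which counts as about the same. The ring itself comes out with a reaction energy of -22.5 kcal/mol in electronic energy between the separate, relaxed molecules of the two sides at ωB97M-V/def2-TZVP//B3LYP-D3(BJ)/def2-SVP in the gas phase. The reference method finds a 28.9 kcal/mol barrier in electronic energy above the reactant at its lowest located minimum at ωB97M-V/def2-TZVP//B3LYP-D3(BJ)/def2-SVP in the gas phase. The blind forecast of 31.0 kcal/mol for the barrier in electronic energy above the reactant at its lowest located minimum at ωB97M-V/def2-TZVP//B3LYP-D3(BJ)/def2-SVP in the gas phase was 2.1 kcal/mol too high.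

What remains is how far the bonds have moved at the top. A word on definitions: bond orders are Wiberg bond orders in the IAO basis and charges are IAO charges, at B3LYP-D3(BJ)/def2-SVP. For the bond that closes the ring, the saddle point shows a C7-C4 bond order of 0.42 at the transition state, and C7-C4 has made 40% of its change in bond order. The three bonds drawn double in the open chain appear with a C7-C1 bond order of 1.49, a C8-C2 bond order of 1.44 and a C6-C4 bond order of 1.45. The two bonds that are drawn double in the ring stand at a C1-C8 bond order of 1.42 and a C2-C6 bond order of 1.38. As for where the saddle point lies along the path, the blind forecast that the transition state would be central holds: this is a central transition state.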